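The question: for `O=C(/C=C(O)/C=C/c1ccc[nH]1)/[CH:1]=[CH:9]/c1ccc(O)c(O)c1.C1[CH:8]=[CH:3][CH:6]=[CH:4]1>>O=C(/C=C(O)/C=C/c1ccc[nH]1)[C@@H:1]1[C@@H:9](c2ccc(O)c(O)c2)[C@@H:8]2C[C@H:4]1[CH:6]=[CH:3]2`, how high is the barrier, and how long are the two forming bonds at the saddle point?

The forecaster thought that the cyclopentadiene would add across the enone double bond of the substrate and build a norbornene skeleton. It reasoned that a cyclic diene held in the reactive shape would help the barrier.

The structures show what has to change. In the substrate, C1 stands next to the carbonyl carbon and C9 bears the phenyl ring with its two hydroxyl groups. The far end of the chain carries an enol hydroxyl group and a pyrrole ring. The cyclopentadiene is a five-membered ring, and C8 and C4 are the ends of its diene unit. The new bonds are C9-C8 and C1-C4. C1-C9, C8-C3 and C6-C4 drop to single bonds, and C3-C6 becomes a double bond.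

The forecaster reasoned that the enol hydroxyl group would act on the carbonyl oxygen like a weak built-in acid catalyst. That should make the enone a better acceptor. It also thought that the enol oxygen would donate density through the chain into the same carbonyl and soften the activation. The forecaster expected the ring on C9 to donate into the enone and stabilise the reactant by conjugation. It reasoned that this should raise the barrier. The forecaster assumed that electronic energies would omit the zero-point and entropy penalties. It also expected the large substrate to gain dispersion contact with the diene at the saddle point. Both points should pull the value down.

For the geometry, the forecaster reasoned that the largest orbital coefficient of the acceptor would lie on C9. It expected polarisation to make C9-C8 the shorter forming bond. The forecaster thought that donation from the ring would limit the difference between the two bonds. It expected the carbonyl to keep the polarisation in place. The forecaster pictured a moderate gap between the two lengths.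

This is a Diels-Alder reaction.

OrbMol v2 (a neural network potential) gave the geometries and energies. The potential approximates ωB97M-V with def2-TZVPD. Geometries and energies both include a correction from a small network taught on like steps at the potential's target DFT level.

Numbers mean gas-phase electronic energy, measured from the separated molecules.

The computation finds a barrier that comes to 13.2 kcal/mol. The path was followed from one initial conformer.

The blind guess of 14.0 kcal/mol for the barrier turned out 0.8 kcal/mol too high.

The whole step comes out with an energy change of -25.1 kcal/mol, between the separated, relaxed molecules of both sides.

Now the bonds themselves, where GFN2-xTB gave charges and Wiberg bond orders. The forming bonds show a C9-C8 bond order of 0.35 at the saddle and a C1-C4 bond order of 0.28. The alkene bond of the substrate has a C1-C9 bond order of 1.41. Within the diene unit stand a C8-C3 bond order of 1.44, a C3-C6 bond order of 1.40 and a C6-C4 bond order of 1.48.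

Between the two molecules, the substrate has taken up electron density at the transition state, and the cyclopentadiene has given up electron density at the saddle point.

For reference, the computed product has a C9-C8 distance of 1.57 Å at the path's product end and C1-C4 at 1.58 Å at the end of the path.

Next come the lengths at the saddle point. The computed structure shows C9-C8 measuring 2.13 Å at the saddle.

The guess of 2.12 Å for C9-C8 turned out 0.01 Å too short.

For the other new bond the same structure has C1-C4 of length 2.28 Å at the saddle.

The guess of 2.40 Å for C1-C4 was 0.12 Å too long. The carbonyl group on the alkene lies away from the diene (exo), and the other approach is not told here.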